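Let us put on the board the bonds that have to be made and broken in `[H]/N=[C:5](/C)[N@H+:1]([O-:4])[CH:7](C)[CH3:3]>>[H]/N=[CH:5]/C.C[C:7](=[CH2:3])[NH:1][OH:4]`: C5-H7 and O4-H3 form, while N1-C5, C7-H7 and C3-H3 break. C7-C3 rises to a double bond.

Now read the reactant, `[H]/N=[C:5](/C)[N@H+:1]([O-:4])[CH:7](C)[CH3:3]`, atom by atom. N1 is drawn with a plus and O4, bonded to it, with a minus. N1 also holds a hydrogen and two carbons. One of them is C5, which carries a methyl group and a double bond to a second nitrogen. The other is C7, which carries a methyl group, H7 and C3, a methyl carbon that holds H3.

Two hydrogens have to travel: H7 goes from C7 over to C5, and H3 goes from C3 over to O4. One molecule becomes two. `[H]/N=[CH:5]/C` holds C5 with the former H7 on it, and `C[C:7](=[CH2:3])[NH:1][OH:4]` holds N1, O4 with the former H3 on it, and the double bond between C7 and C3.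

So what is open? Where on the path does the transition state lie? How high is the barrier? Do the bonds change together, or one after the other?

We need two conventions on the board. Barriers are counted from the minimum at the reactant end of the path; unless something else is named they are given in electronic energy, in the gas phase, at B3LYP-D3(BJ)/def2-SVP, and the bond orders are of Wiberg's kind, in the IAO basis.

Now we walk the path from the reactant end. At our next stop there are three places to watch: C3-H3 and O4-H3, which share H3; C7-H7 and C5-H7, which share H7; and N1-C5. 26% into the stretch of the path in which the bonds change, the electronic energy at B3LYP-D3(BJ)/def2-SVP in the gas phase stands at 64.0 kcal/mol above the minimum at the reactant end of the path; C5-H7 is 1.91 Å long (bond order 0.04), O4-H3 is 1.10 Å long (0.57), N1-C5 is 1.60 Å long (0.79), C7-H7 is 1.13 Å long (0.85), C3-H3 is 1.76 Å long (0.31).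

Next we go to the top of the path. The transition state lies at 51% of the stretch of the path in which the bonds change, and judged by how far the bond changes have come, the transition state is late. The height of that saddle point is the next thing to write down. The calculation gives an 87.2 kcal/mol barrier in electronic energy above the minimum at the reactant end of the path at B3LYP-D3(BJ)/def2-SVP in the gas phase. Beside it stands a 92.5 kcal/mol barrier in electronic energy above the minimum at the reactant end of the path at ωB97M-V/def2-TZVP//B3LYP-D3(BJ)/def2-SVP in the gas phase.

How do the bonds compare at that saddle point? Take the pair that shares H3. C3-H3 and O4-H3 are about equally far along at the transition state, and at the transition state, C3-H3 is further along than C5-H7. Now take the bond that holds the two fragments together. At the transition state, N1-C5 is less advanced than C5-H7, and at the transition state, N1-C5 is less advanced than C7-H7.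

We walk on past the saddle point and stop once more at the same five bonds. Where does H7 stand now, and what remains between N1 and C5? 99% into the stretch of the path in which the bonds change, the electronic energy at B3LYP-D3(BJ)/def2-SVP in the gas phase stands at 37.3 kcal/mol above the minimum at the reactant end of the path; C5-H7 is 1.11 Å long (bond order 0.90), O4-H3 is 0.98 Å long (0.83), N1-C5 is 2.06 Å long (0.16), C7-H7 is 2.10 Å long (0.01), C3-H3 is 2.25 Å long (0.03). At 99% of that stretch the path is not yet at its end: the energy there lies 29.3 kcal/mol above the minimum at the product end of the path. The calculation arrives at an 8.0 kcal/mol reaction energy in electronic energy between the minima at the two ends of the path at B3LYP-D3(BJ)/def2-SVP in the gas phase.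

Do the bonds change together, or one after the other? The path has a single stage. Within that stage, which bonds pair up? Along the path C3-H3 and O4-H3 change together, and along the path C7-H7 and C5-H7 change together. And how do these pairs stand to each other, and to the bond that cuts the molecule in two? Along the path C7-H7 lags behind C3-H3, and along the path N1-C5 lags behind O4-H3.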